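`N#C/[CH:2]=[CH:7]/[CH2:3][B:9](Cl)Cl>>N#C[C@H:2]([CH:7]=[CH2:3])[B:9](Cl)Cl`

`C[Si](C)(C)/[CH:2]=[CH:7]/[CH2:3][B:9](Cl)Cl>>C[Si](C)(C)[C@H:2]([CH:7]=[CH2:3])[B:9](Cl)Cl`

Each of the two reactions drawn here, read from left to right, is a 1,3-borotropic shift of an allylboron compound.

The single change between the two structures is the group on C2: a cyano group in the cyano member, a trimethylsilyl group in the trimethylsilyl member. Everything else in the two starting materials is the same. Each is built on a three-carbon allyl unit, C2, C7 and C3, with a double bond between C2 and C7. C3 is a methylene carbon that carries the boron atom B9, and B9 carries two chlorine atoms. In both reactions the B9-C2 bond forms and the B9-C3 bond breaks, and the boron changes ends of the allyl unit. C3-C7 rises to a double bond and C7-C2 drops to a single bond. The varied group sits directly on C2, a reacting atom that gains a bond to boron, and it stays attached there. In each product C2 is a saturated carbon bearing four different substituents: its hydrogen, the varied group, B9 with both chlorine atoms, and a vinyl group made of C7 and C3. C3 is now a terminal methylene. The cyano member's product has the cyano group and boron on one carbon, and the trimethylsilyl member's product has the silicon group and boron on one carbon.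

At 1.0 kcal/mol or less a gap counts as too close to call; both kinds of energy rest on the geometries computed at B3LYP-D3(BJ)/def2-SVP, and the harmonic frequencies are computed there too; the zero of both barriers is the reactant at its lowest located minimum; the numbers compared are barriers at B3LYP-D3(BJ)/def2-SVP in the gas phase; the zero-point-corrected energy is the electronic energy plus the zero-point energy of the harmonic vibrations.

The cyano member's barrier stands at 29.0 kcal/mol and the trimethylsilyl member's at 21.2 kcal/mol in electronic energy; between the two lies a gap of 7.8 kcal/mol, the trimethylsilyl member being the lower.

For the cyano member the barrier in the zero-point-corrected energy is 28.8 kcal/mol, for the trimethylsilyl member it is 21.0 kcal/mol; the trimethylsilyl member's is the lower by 7.8 kcal/mol.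

With the change of the kind of energy the cyano member's barrier moves by -0.2 kcal/mol and the trimethylsilyl member's by -0.2 kcal/mol: taken as the trimethylsilyl member's barrier less the cyano member's, the gap is -7.8 kcal/mol before the change and after, no move to the tenth.

Among 90 counted pairs that 91 reactions of the class form, barriers move by 0.7 kcal/mol in the median, gaps by 0.2 kcal/mol, each taken without its sign; in eight of ten pairs the gap moves by 0.4 kcal/mol at most; among the 56 pairs with a called gap in electronic energy the order is the same in the zero-point-corrected energy for 54, the other way round for none and too close to call for 2; the count holds this pair too.

Where a further pair of the class comes in, the gap in electronic energy carries over to the zero-point-corrected energy as it is, within 0.4 kcal/mol in eight cases of ten; against a gap's 0.2 kcal/mol, a barrier's own median move is 0.7 kcal/mol: twice as much or more; these numbers are on the change of the kind of energy alone, not on how true the harmonic treatment is.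

Worked on this pair: a move of 0.0 kcal/mol, within the 0.4 kcal/mol that eight of ten keep; the pair's order holds: the trimethylsilyl member has the lower barrier in electronic energy and in the zero-point-corrected energy.

How often such an estimate holds was counted on some computed cases of the class; for further cases it may hold less often.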